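To make and break in `C[C:9]1=[C:1](C(F)F)[O:5][C:4](=[O:3])[C:2]1=O>>C[C:9]([C:1](C(F)F)=[O:5])=[C:2]=O.[C-:4]#[O+:3]`: O5-C4 and C4-C2 break, and no new link joins two atoms that were apart. The step drawn here, read from left to right, is a loss of carbon monoxide from a furan-2,3-dione to an alpha-oxoketene.

Reactant, `C[C:9]1=[C:1](C(F)F)[O:5][C:4](=[O:3])[C:2]1=O`: a five-membered ring holding one oxygen. By label, C9 carries a methyl group and is double-bonded to C1. C1 carries a difluoromethyl group and is bonded to the ring oxygen O5. O5 is bonded to C4, a carbonyl carbon whose oxygen is O3. C4 is bonded to C2, a ketone carbon, and C2 is bonded back to C9.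

Product side, two molecules. `[C-:4]#[O+:3]` is carbon monoxide, made of C4 and O3, with a formal minus charge on C4 and a formal plus charge on O3. C4-O3 is double in the reactant and triple in carbon monoxide. `C[C:9](=[C:2]=O)[C:1](=[O:5])C(F)F` is the open chain, with C9 bonded to both C2 and C1. C2-C9 rises to a double bond, and C2 with its oxygen is the ketene end. O5-C1 rises to a double bond, and C1 is a ketone carbon in the chain. C9-C1 drops to a single bond.

The energies are electronic, in the gas phase; each reaction energy is taken between the separate, relaxed molecules of the two sides; one set of geometries, optimised at B3LYP-D3(BJ)/def2-SVP, serves both levels. At B3LYP/def2-SVP this step's reaction energy is 16.1 kcal/mol; at B3LYP-D3(BJ)/def2-SVP it is 18.9 kcal/mol; the shift is +2.8 kcal/mol. Within the class, over 350 counted steps, the shift has a median of +3.0 kcal/mol, eight of ten from +2.6 kcal/mol to +3.2 kcal/mol; among those counted, this step lies inside that span. On a further step of the class, the estimate of the reaction energy at B3LYP-D3(BJ)/def2-SVP is the value at B3LYP/def2-SVP plus 3.0 kcal/mol; the margin is 0.4 kcal/mol (how far the span above reaches from its median); the margin tells how well the one level can stand in for the other in this class, not how accurate either is. This step by the rule: 16.1 kcal/mol plus 3.0 kcal/mol comes to 19.1 kcal/mol, against 18.9 kcal/mol at B3LYP-D3(BJ)/def2-SVP, a gap of 0.2 kcal/mol, inside the margin. B3LYP-D3(BJ)/def2-SVP puts this step's reaction energy too high: on the same geometries ωB97M-V/def2-TZVP gives +11.9 kcal/mol.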